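What barrier and what reaction energy does the step `CCC[C:5]1=[CH:1][C@@H:6](C)[S:3](=O)(=O)[CH2:9]1>>CCC[C:5](/[CH:1]=[CH:6]/C)=[CH2:9].O=[S:3]=O` have, and how far do these numbers differ from level to level?

The bonds C6-S3 and C9-S3 have to break, and S3 leaves the five-membered ring with its two oxygen atoms as sulfur dioxide. C1-C5 drops to a single bond, and C6-C1 and C5-C9 each rise to a double bond. C6 keeps its methyl group, C5 keeps its propyl group, and C9 becomes a methylene end. As drawn, from left to right, this step is a cheletropic loss of sulfur dioxide from a 3-sulfolene to a diene.

The saddle point and the minima on both sides were optimised at B3LYP-D3(BJ)/def2-SVP, and every other level here is a single point on those geometries. How high is the saddle point above the reactant, and what is the reaction energy? What follows is electronic energy at B3LYP-D3(BJ)/def2-SVP in the gas phase wherever nothing else is named, with each barrier counted from the reactant at its lowest located minimum. For this step the calculation gives a barrier in electronic energy above the reactant at its lowest located minimum at B3LYP-D3(BJ)/def2-SVP in the gas phase that comes to 19.5 kcal/mol. Beside that barrier stands an 11.3 kcal/mol reaction energy in electronic energy between the separate, relaxed molecules of the two sides at B3LYP-D3(BJ)/def2-SVP in the gas phase.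

What happens when the basis set stays and the level changes? Here the step has a barrier in electronic energy above the reactant at its lowest located minimum at B3LYP/def2-SVP//B3LYP-D3(BJ)/def2-SVP in the gas phase that comes to 19.2 kcal/mol. The two sides of the reaction come out with a 2.7 kcal/mol reaction energy in electronic energy between the separate, relaxed molecules of the two sides at B3LYP/def2-SVP//B3LYP-D3(BJ)/def2-SVP in the gas phase. In electronic energy in the gas phase, the change from B3LYP-D3(BJ)/def2-SVP to B3LYP/def2-SVP//B3LYP-D3(BJ)/def2-SVP moves the barrier, counted from the reactant at its lowest located minimum, by 0.3 kcal/mol, which counts as about the same.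

And with the other basis set? The saddle point now stands for a barrier in electronic energy above the reactant at its lowest located minimum at B3LYP-D3(BJ)/def2-TZVP//B3LYP-D3(BJ)/def2-SVP in the gas phase that comes to 23.7 kcal/mol. For the two sides, the calculation has a 14.2 kcal/mol reaction energy in electronic energy between the separate, relaxed molecules of the two sides at B3LYP-D3(BJ)/def2-TZVP//B3LYP-D3(BJ)/def2-SVP in the gas phase. In electronic energy in the gas phase, the change from B3LYP-D3(BJ)/def2-SVP to B3LYP-D3(BJ)/def2-TZVP//B3LYP-D3(BJ)/def2-SVP raises the barrier, counted from the reactant at its lowest located minimum, by 4.2 kcal/mol.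

And with another functional on that basis set? The next single point yields a barrier in electronic energy above the reactant at its lowest located minimum at M06-2X/def2-TZVP//B3LYP-D3(BJ)/def2-SVP in the gas phase that comes to 31.1 kcal/mol. The same single points carry an 18.3 kcal/mol reaction energy in electronic energy between the separate, relaxed molecules of the two sides at M06-2X/def2-TZVP//B3LYP-D3(BJ)/def2-SVP in the gas phase. In electronic energy in the gas phase, the change from B3LYP-D3(BJ)/def2-SVP to M06-2X/def2-TZVP//B3LYP-D3(BJ)/def2-SVP raises the barrier, counted from the reactant at its lowest located minimum, by 11.6 kcal/mol.

The last single point on the saddle point yields a barrier in electronic energy above the reactant at its lowest located minimum at ωB97M-V/def2-TZVP//B3LYP-D3(BJ)/def2-SVP in the gas phase that comes to 33.3 kcal/mol. Between the two sides there stands a 19.2 kcal/mol reaction energy in electronic energy between the separate, relaxed molecules of the two sides at ωB97M-V/def2-TZVP//B3LYP-D3(BJ)/def2-SVP in the gas phase. In electronic energy in the gas phase, the change from B3LYP-D3(BJ)/def2-SVP to ωB97M-V/def2-TZVP//B3LYP-D3(BJ)/def2-SVP raises the barrier, counted from the reactant at its lowest located minimum, by 13.8 kcal/mol.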